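Reading `C/[N:7]=[C:1](/[N:4]=[N+:3]=[N-:9])c1ccncc1` as drawn: a methyl group stands on N7, and the only other atom bonded to that nitrogen is C1, through a double bond. C1 carries three neighbours: N7, a pyridine ring, and the azide chain, which is attached through N4. The pyridine is joined to C1 by the ring carbon opposite its ring nitrogen. That ring nitrogen carries no label, and none of its bonds changes. The chain runs N4, N3, N9, with N9 as its free end. The formal charges in the chain are plus on N3 and minus on N9, and the molecule as a whole is neutral.

With labels, for later: `C/[N:7]=[C:1](\c1ccncc1)[N:4]=[N+:3]=[N-:9]>>C[n:7]1[c:1](-c2ccncc2)[n:4][n:3][n:9]1`.

One molecule goes in and one comes out, with the same atoms in both: `C[n:7]1[n:9][n:3][n:4][c:1]1-c1ccncc1`. The free end of the chain reaches back to the methyl-bearing nitrogen, and N7-N9 forms. That is the one new bond as drawn, and no bond is marked as breaking. Writing the product with alternating single and double bonds, N7-C1 and N4-N3 drop to single bonds and C1-N4 rises to a double bond.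

The product holds a five-membered ring of four nitrogens and one carbon, and the formal charges of the chain are gone. Going round, the ring reads N7, N9, N3, N4, C1 and back to N7. The methyl group stays on N7, now a ring nitrogen between C1 and N9. The pyridine stays on C1, now the one carbon of the ring, between N7 and N4. N3, N4 and N9 carry no group at all.

As drawn, this reaction is an azide-tetrazole ring closure; a card of that class is counted over 34 such reactions that we have computed ourselves, each with a path that joins its two ends; all of them start from an N-methylimidoyl azide. A barrier counts from the minimum at the reactant end of the path; all energies are electronic, at ωB97M-V/def2-TZVP//B3LYP-D3(BJ)/def2-SVP in the gas phase. On the card the middle eight tenths of the barriers run from 13.6 kcal/mol to 14.0 kcal/mol, around a median of 13.8 kcal/mol. As an estimate for a member left out, the median of the others has a mean absolute error of 0.2 kcal/mol; for 100% of the members it lies within two kcal/mol. Left out in its turn, this reaction is given 13.8 kcal/mol. The calculation gives a barrier of 13.9 kcal/mol. That lies at the upper edge of the span of the card's middle eight tenths. The estimate missed by 0.1 kcal/mol, too low; that is about as large as the card's mean error of 0.2 kcal/mol. At the saddle point, for N7-N9 the card's middle eight tenths run from 2.18 Å to 2.20 Å, the card's estimate is 2.19 Å, the calculated length 2.19 Å. Judged by how far the bond changes have come, the transition state is early.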